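Let us begin with what the forecaster could see, and what it could not. It had the two structures, the bonds that change, the level and the medium, and it had no number from the calculation. You can take the same seat, so here is the reaction as drawn: `COc1ccc([CH:1]=[N+:5]=[N-:9])cc1.C/[CH:7]=[CH:2]\C=O>>COc1ccc([C@@H:1]2[N:5]=[N:9][C@@H:2](C=O)[C@H:7]2C)cc1`.

As drawn, from left to right, this step is a 1,3-dipolar cycloaddition of a diazo compound to an alkene. Partner A is `COc1ccc([CH:1]=[N+:5]=[N-:9])cc1`, which bears C1, N5 and N9, and partner B is `C/[CH:7]=[CH:2]\C=O`, which bears C2 and C7.

What can you read off the drawing? C1 carries a para-methoxyphenyl group, C2 carries the aldehyde group and C7 carries a methyl group. Two bonds form, C1-C7 and N9-C2. C1-N5 drops to a single bond, and C7-C2 drops to a single bond as well. The product contains a ring of five atoms: C1, N5, N9, C2 and C7.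

How would you reason from there? The forecaster reasoned that C1 would be the nucleophilic end of the diazo unit and that the methoxyphenyl group would enrich it further. It reasoned that C7 would be the electrophilic carbon of partner B. N9 was expected to pair with C2, the carbon that carries the aldehyde group. Since the aldehyde would pull on C2 and the methoxyphenyl group would push from C1, the forecaster expected C1-C7 to be the shorter of the two forming bonds. The methyl group on C7 was expected to stretch C1-C7 slightly. The forecaster argued that the match between the partners would make this an easy cycloaddition. It expected the cis geometry and the methyl group to add to the barrier. With both forming bonds still long and the ring closure still to come, the forecaster expected an early transition state.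

Now we turn to the calculation. What follows is electronic energy at ωB97M-V/def2-TZVP on geometries from B3LYP-D3(BJ)/def2-SVP in the gas phase, with each barrier counted from the separated molecules, wherever nothing else is named. Where do the two ends of the reaction stand? Between them lies a reaction energy that comes to -33.4 kcal/mol between the separate, relaxed molecules of the two sides, in electronic energy at ωB97M-V/def2-TZVP//B3LYP-D3(BJ)/def2-SVP in the gas phase. Is there a resting point on the way? The path has a single stage.

How high is the pass? The first figure to look at is a barrier of 7.1 kcal/mol above the separated molecules, in electronic energy at B3LYP-D3(BJ)/def2-SVP in the gas phase. The second figure to look at is a barrier of 9.9 kcal/mol above the separated molecules, in electronic energy at ωB97M-V/def2-TZVP//B3LYP-D3(BJ)/def2-SVP in the gas phase. The blind forecast of 11.0 kcal/mol for the barrier in electronic energy above the separated molecules at ωB97M-V/def2-TZVP//B3LYP-D3(BJ)/def2-SVP in the gas phase was 1.1 kcal/mol too high, which counts as a hit.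

What does it cost each partner to reach that point? The electronic distortion energy of partner B at B3LYP-D3(BJ)/def2-SVP in the gas phase, 9.1 kcal/mol, is smaller than that of partner A, 18.6 kcal/mol. Set against this stands an electronic interaction energy of -20.5 kcal/mol between the two distorted partners at the transition state at B3LYP-D3(BJ)/def2-SVP in the gas phase. And the frontier orbitals? The gap from the HOMO of partner B to the LUMO of partner A at B3LYP-D3(BJ)/def2-SVP, 5.4 eV, is larger than the gap from the HOMO of partner A to the LUMO of partner B at B3LYP-D3(BJ)/def2-SVP, 3.3 eV.

Next, look at the geometry. The reacting atoms form a ring of five atoms at the transition state. Its shape is s-cis, which means that the non-reacting carbonyl group on C2 has its oxygen on the same side of its bond to C2 as the double bond C7-C2. The optimised structure has a C1-C7 distance of 2.10 Å at the transition state. The forecast of 2.25 Å for C1-C7 was 0.15 Å too long, which counts as a hit. At the other end of the dipole you find an N9-C2 distance of 2.39 Å. The forecast of 2.55 Å for N9-C2 was 0.16 Å too long. For comparison, the finished ring has a C1-C7 distance of 1.54 Å at the product end of the path and an N9-C2 distance of 1.52 Å.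

How far have the bonds come? Bond orders are Wiberg bond orders in the IAO basis and charges are IAO charges, at B3LYP-D3(BJ)/def2-SVP. The two forming bonds show a bond order of 0.43 for C1-C7 at the transition state and a bond order of 0.24 for N9-C2. Elsewhere in the ring you find a bond order of 1.19 for C1-N5, a bond order of 1.43 for C7-C2 and a bond order of 2.32 for N5-N9. C1-C7 stands at 45% of its change in bond order, and N9-C2 stands at 26% of its change in bond order. On average the two forming bonds stand at 35% of their change in bond order.

Where on the path does that place the transition state? The blind forecast that the transition state would be early holds: this is an early transition state.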